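We change one group and leave everything else alone. On the board we draw the dimethylcarbamoyl member, `[CH2:4]=[O+:2][O-:5].CN(C)C(=O)[CH:3]=[CH2:7]>>CN(C)C(=O)[C@H:3]1[O:5][O:2][CH2:4][CH2:7]1`, and beside it the 3-chlorophenyl member, `[CH2:4]=[O+:2][O-:5].Clc1cccc([CH:3]=[CH2:7])c1>>Clc1cccc([C@@H:3]2[O:5][O:2][CH2:4][CH2:7]2)c1`. Both members share the partner `[CH2:4]=[O+:2][O-:5]`, in which C4 is bonded to O2 and O2 to O5. The alkene carbons are C3 and C7, and the varied group stands on C3, while C7 carries only hydrogens besides its bond to C3. So the change sits directly on a reacting atom. O5-C3 is a new bond at the carbon with the group, and C4-C7 is a new bond at the other alkene carbon. Meanwhile C7-C3 drops to a single bond and C4-O2 drops to a single bond. The product in each member is a five-membered ring with two adjacent oxygens.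

What does swapping the dimethylcarbamoyl group for the 3-chlorophenyl group do to the barrier? Does anything of the swap reach C7, or does it stay on C3? For the energies, energies are given in electronic energy at ωB97M-V/def2-TZVP//B3LYP-D3(BJ)/def2-SVP in the gas phase, unless something else is named, and a barrier is counted from the separated molecules. For this pair, going from the dimethylcarbamoyl member to the 3-chlorophenyl member raises the barrier in electronic energy above the separated molecules at ωB97M-V/def2-TZVP//B3LYP-D3(BJ)/def2-SVP in the gas phase by 3.5 kcal/mol, from -7.4 kcal/mol to -3.9 kcal/mol.

Now we look at each transition state. Both have the endo shape, and in that of the dimethylcarbamoyl member the amide carbonyl group is s-cis to the reacting C7-C3 double bond. For the bonds and atoms we are about to read, the bond orders are of Wiberg's kind, in the IAO basis and the charges are IAO charges, at B3LYP-D3(BJ)/def2-SVP. Where along the path do these saddle points stand? In the calculation, the transition state is early in both members.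

We start at the atom that carries the group, with O5-C3, and then go across to C4-C7. How far has each new bond come in each member? Here the two members are about the same in the share of its change in bond order that C4-C7 has made, the share of its change in bond order that O5-C3 has made, the charge on C4 and the charge on O5, all at the transition state.

That leaves the two alkene carbons. At C3, the atom with the group, the charge on C3 at the transition state of the dimethylcarbamoyl member, -0.13 e, is more negative than that at the transition state of the 3-chlorophenyl member, -0.07 e. At the other alkene carbon, the charge on C7 at the transition state of the 3-chlorophenyl member, -0.31 e, is more negative than that at the transition state of the dimethylcarbamoyl member, -0.28 e.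

And where does the step end? For the ring products, the reaction energy in electronic energy between the separate, relaxed molecules of the two sides at ωB97M-V/def2-TZVP//B3LYP-D3(BJ)/def2-SVP in the gas phase for the dimethylcarbamoyl member, -72.0 kcal/mol, is lower than that for the 3-chlorophenyl member, -70.2 kcal/mol.

Finally we put the two barriers side by side once again: the barrier in electronic energy above the separated molecules at B3LYP-D3(BJ)/def2-SVP in the gas phase for the 3-chlorophenyl member, -6.7 kcal/mol, is higher than that for the dimethylcarbamoyl member, -10.1 kcal/mol.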